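`FC(F)(F)[C:4]1=[C:3](c2ccccn2)[CH2:8][N:1]=[N:7][CH2:5]1`

A trifluoromethyl group sits on C4 and a pyridyl ring on C3, and these two ring carbons share the double bond. Next to C3 stands the methylene carbon C8, next to C4 the methylene carbon C5. Each of these methylene carbons is bonded to one of the two ring nitrogens: C8 to N1, C5 to N7. N1 and N7 are doubly bonded to each other. The reaction as drawn is `FC(F)(F)[C:4]1=[C:3](c2ccccn2)[CH2:8][N:1]=[N:7][CH2:5]1>>FC(F)(F)[C:4]([C:3](c1ccccn1)=[CH2:8])=[CH2:5].[N:1]#[N:7]`.

As drawn, from left to right, this step is a retro-Diels-Alder loss of dinitrogen from a 3,6-dihydropyridazine to a diene.

What must change can be read off the drawing. C8-N1 and C5-N7 break, C8-C3 and C4-C5 rise to double bonds, and C3-C4 drops to a single bond, while N1 and N7 leave as dinitrogen.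

How should the step run? The forecaster reasoned that the cyclic shift of six electrons was thermally allowed, and it expected one passage over one transition state, in a single stage. It reasoned that the strength of the dinitrogen triple bond and the conjugation of the diene would make the step strongly exothermic, and it concluded that the transition state should be early. The forecaster judged that the step would be thermally accessible yet not spontaneous at room temperature, and it guessed its barrier from that.

The substituents were expected to make the two breaking bonds unequal. The forecaster mistakenly reasoned that the pyridyl ring would delocalize the character developing at C8 (the ring sits on the middle carbon of the C8-C3-C4 allyl unit, so a charge or radical at C8 cannot spread into it), and it argued that the trifluoromethyl group would stabilize nothing of the kind at C5. It concluded that C8-N1 would change before C5-N7.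

Now to the calculation. Unless something else is named, an energy here is an electronic energy at B3LYP-D3(BJ)/def2-SVP in the gas phase, and a barrier is counted from the minimum at the reactant end of the path. Charges are IAO charges and bond orders are Wiberg bond orders in the IAO basis.

Where does the transition state lie? The transition state lies at 29% of the stretch of the path in which the bonds change. On that position, the blind forecast that the transition state would be early does not hold: judged by how far the bond changes have come, the transition state is central.

The bonds to look at are C8-N1 and C5-N7. At 29% of the stretch of the path in which the bonds change the electronic energy at B3LYP-D3(BJ)/def2-SVP in the gas phase is 10.4 kcal/mol above the minimum at the reactant end of the path, with C8-N1 at 1.82 Å (bond order 0.58), C5-N7 at 1.86 Å (0.56).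

How high is the climb? The calculation gives a barrier of 10.4 kcal/mol in electronic energy above the minimum at the reactant end of the path at B3LYP-D3(BJ)/def2-SVP in the gas phase. Beside it stands a barrier of 13.0 kcal/mol in electronic energy above the minimum at the reactant end of the path at ωB97M-V/def2-TZVP//B3LYP-D3(BJ)/def2-SVP in the gas phase. The blind forecast of 30.0 kcal/mol for the barrier in electronic energy above the minimum at the reactant end of the path at B3LYP-D3(BJ)/def2-SVP in the gas phase was 19.6 kcal/mol too high.

Do C8-N1 and C5-N7 change one after the other? The blind forecast that C8-N1 would change before C5-N7 along the path does not hold: along the path C5-N7 and C8-N1 change together. C8-N1 reaches half of its change at 35% of the stretch of the path in which the bonds change, and C5-N7 reaches half of its change at 34% of that stretch. C5-N7 and C8-N1 are about equally far along at the transition state. For the shape of the path as a whole, the blind forecast that the path would run in one stage holds: along the path the bonds change in one stage.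

Look again at C8-N1 and C5-N7 further along the path. At 77% of the stretch of the path in which the bonds change the electronic energy at B3LYP-D3(BJ)/def2-SVP in the gas phase is 11.6 kcal/mol below the minimum at the reactant end of the path, with C8-N1 at 2.32 Å (bond order 0.10), C5-N7 at 2.33 Å (0.10).

At 77% of that stretch the path is not yet at its end: the energy there lies 20.2 kcal/mol above the minimum at the product end of the path. The step carries a reaction energy of -31.8 kcal/mol in electronic energy between the minima at the two ends of the path at B3LYP-D3(BJ)/def2-SVP in the gas phase. This step's reaction energy is better taken from ωB97M-V/def2-TZVP, which on the same geometries gives -37.1 kcal/mol.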